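`CNC(=O)c1cc(C(=O)NC2CC2)cn([CH2:1][C@@H:4]2[CH2:3][O:5][CH2:7][CH2:2][CH2:6]2)c1=O`

Start with what hangs off the moving ring. A pyridone carries a ring carbonyl beside its nitrogen, a methyl amide on the carbon after that carbonyl, and a cyclopropyl amide on the far side, two bonds from the nitrogen. That nitrogen holds a methylene, C1, and C1 is the only link to the saturated ring, where it is bonded to C4.

`CNC(=O)c1cc(C(=O)NC2CC2)cn([CH2:1][C@@H:4]2[CH2:3][O:5][CH2:7][CH2:2][CH2:6]2)c1=O`

No bond forms or breaks along this path, and the start and end are drawn alike. The moving part reads C4-C3-O5-C7-C2-C6, and C6 is bonded back to C4 to complete the six-membered ring. C3 sits between C4 and O5, C7 sits between O5 and C2, and C6 sits between C2 and C4. The motion is a tetrahydropyran ring moving out of its chair. C1 on C4 is axial in the starting chair. The origin of both energies and geometries is a neural network potential, OrbMol v2.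

The forecaster had only the drawing and the motion to work from. The ring was read as a six-membered ether, and its chair was judged somewhat softer than that of cyclohexane, the carbon–oxygen bonds being shorter and the torsions about them cheaper. The axial group on C4 was taken to pay only a mild penalty, with a single true hydrogen partner across the ring on the side of C2, and O5, which carries no hydrogen, at the other position. Leaving the chair, the forecaster reasoned, relieved part of that penalty as C1 swung toward a more isoclinal position, and both barrier and end were placed slightly under the values for the parent ring. The pyridone, held away by its methylene, was thought to rotate aside and follow passively, adding little resistance. Weak contacts between ring hydrogens and the pyridone carbonyl or face, possibly lost on twisting, were counted as giving back some of that relief.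

Now to the calculation. From the chair the ring passes to a twist-boat. Gas-phase electronic energy is meant, counted from the starting minimum, except where stated. The path from the first to the second carries a barrier of 9.7 kcal/mol in electronic energy. The barrier rests on one starting conformer. On the barrier in electronic energy the forecaster named 9.6 kcal/mol, which is 0.1 kcal/mol too low. The same climb takes 9.8 kcal/mol as the free energy of activation at 298 K (Grimme's treatment of low modes). The end lies 5.0 kcal/mol above the start in electronic energy. For the end minus the start in electronic energy the guess was 4.9 kcal/mol, 0.1 kcal/mol too low. In free energy at 298 K the end lies at 4.6 kcal/mol against the start. The path also holds a return barrier of 4.7 kcal/mol in electronic energy. In the chair the total pucker of the ring is 0.57 Å, at the top of the barrier 0.58 Å, in the twist-boat 0.78 Å. The potential mimics ωB97M-V in def2-TZVPD. Whether this chair is the lower of the two was not computed. Keep the pyridone and both amides in your sketch of this ring. This is the first leg of a ring inversion; the way on to the other chair was not computed.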